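`COC(OC)[CH2:3][OH:6].COC[N:5]=[CH2:4]>>COC(OC)[CH:3]=[O:6].COC[NH:5][CH3:4]`

`Fc1cccc([CH2:3][OH:6])c1.COC[N:5]=[CH2:4]>>Fc1cccc([CH:3]=[O:6])c1.COC[NH:5][CH3:4]`

As drawn, from left to right, either reaction is an uncatalysed transfer of two hydrogens from an alcohol to an imine.

Both reactions share one imine and one reacting core. The imine has a methylene end, C4, double-bonded to N5, and N5 carries a methoxymethyl group. In each alcohol, the hydroxyl oxygen O6 sits on the carbon C3 and bears the hydrogen H6, while C3 carries two hydrogens, one of them named H3. H6 moves from O6 to N5: O6-H6 breaks and H6-N5 forms. H3 moves from C3 to C4: H3-C3 breaks and H3-C4 forms. C3-O6 rises to a double bond, and C4-N5 drops to a single bond. The one thing changed between the two reactions is the group on C3, which sits directly on a reacting atom, the carbon that gives up H3. In the dimethoxymethyl member, that group is a carbon bonded to C3 and bearing one hydrogen and two methoxy groups. In the 3-fluorophenyl member, it is a benzene ring bonded to C3 through one ring carbon, with a fluorine meta to that carbon. Each alcohol becomes an aldehyde that keeps its group on C3. The imine becomes a secondary amine, the same from both reactions, with a methyl group and a methoxymethyl group on N5.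

The zero of both barriers is the separated molecules; at 1.0 kcal/mol or less a gap counts as too close to call; the energies at both levels rest on the geometries optimised at B3LYP-D3(BJ)/def2-SVP; electronic energy and the gas phase apply to every barrier here.

The dimethoxymethyl member's barrier stands at 17.0 kcal/mol and the 3-fluorophenyl member's at 13.7 kcal/mol at B3LYP-D3(BJ)/def2-SVP; the 3-fluorophenyl member's is the lower by 3.3 kcal/mol.

At ωB97M-V/def2-TZVP, the dimethoxymethyl member has a barrier of 29.0 kcal/mol and the 3-fluorophenyl member one of 25.6 kcal/mol: the two lie 3.4 kcal/mol apart, and the 3-fluorophenyl member has the lower barrier.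

The change from B3LYP-D3(BJ)/def2-SVP to ωB97M-V/def2-TZVP moves the dimethoxymethyl member's barrier by +12.0 kcal/mol and the 3-fluorophenyl member's by +11.9 kcal/mol; the gap between the two, counted as the 3-fluorophenyl member's barrier less the dimethoxymethyl member's, changes from -3.3 kcal/mol to -3.4 kcal/mol, by 0.1 kcal/mol.

With 192 pairs of 189 reactions of this class counted, the same change of level moves a barrier by 11.0 kcal/mol in the median and a pair's gap by 0.3 kcal/mol, sizes without sign; eight of ten gaps move by 0.7 kcal/mol or less; taken over the 103 pairs whose gap is called at B3LYP-D3(BJ)/def2-SVP: the same order at ωB97M-V/def2-TZVP in 89, the other order in none, too close to call in 14; this pair is among those counted.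

As for a further pair of this class, the estimate of the gap at ωB97M-V/def2-TZVP is the gap at B3LYP-D3(BJ)/def2-SVP, to within 0.7 kcal/mol in eight cases of ten; against a gap's 0.3 kcal/mol, a barrier's own median move is 11.0 kcal/mol: twice as much or more; how true either level is lies outside these numbers.

For this pair the gap's move is 0.1 kcal/mol: within the 0.7 kcal/mol that covers eight cases of ten; the order of the two holds, with the 3-fluorophenyl member the lower at B3LYP-D3(BJ)/def2-SVP as at ωB97M-V/def2-TZVP.

How often such an estimate holds was counted on some computed cases of the class; for further cases it may hold less often.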